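Which bonds are made and broken in `Fc1c(F)c(F)c([C:10]([CH:5]=[C:2]=[O:6])=[O:8])c(F)c1F.C[CH:1]=[O:3]>>C[C@@H:1]1[O:8][C:10](c2c(F)c(F)c(F)c(F)c2F)=[CH:5][C:2](=[O:6])[O:3]1`, and what is the barrier of this step? As drawn, from left to right, this step is a [4+2] cycloaddition of an alpha-oxoketene with a carbonyl compound to a 1,3-dioxin-4-one.

Two bonds have to be made, O8-C1 and C2-O3, and the remaining changes lie in bonds that stay in place. C10-C5 rises to a double bond. O8-C10 drops to a single bond. C5-C2 drops to a single bond. C1-O3 drops to a single bond.

The chain of four atoms O8, C10, C5 and C2 belongs to the alpha-oxoketene `[O:6]=[C:2]=[CH:5][C:10](=[O:8])c1c(F)c(F)c(F)c(F)c1F`. O8 is the oxygen of the ketone carbonyl at C10, and C10 also bears the pentafluorophenyl group. C5 bears one hydrogen and links C10 to C2. C2 is the ketene carbon, doubly bonded to C5 and to O6. The other partner, acetaldehyde `C[CH:1]=[O:3]`, brings C1 and O3: C1 is its carbonyl carbon, bearing the methyl group and one hydrogen, and O3 is its carbonyl oxygen. The two ends of the chain, O8 and C2, are the atoms that join C1 and O3 respectively.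

The product `C[C@H:1]1[O:3][C:2](=[O:6])[CH:5]=[C:10](c2c(F)c(F)c(F)c(F)c2F)[O:8]1` holds a new six-membered ring of C1, O3, C2, C5, C10 and O8. In it C1 is a stereocentre bearing the two ring oxygens O3 and O8 besides its methyl group and hydrogen. C10 bears the pentafluorophenyl group and O8 and carries the ring double bond to C5, and C2 bears O3 as well as the doubly bonded O6.

Both barriers are electronic energies in the gas phase, counted from the complex of the two partners, on geometries from B3LYP-D3(BJ)/def2-SVP. Counted from the separated molecules this step's barrier at M06-2X/def2-TZVP is 2.4 kcal/mol: the two first bind to a complex 6.6 kcal/mol below them, and it is from that complex that the climb to the saddle point starts; so the barriers here count from it. At M06-2X/def2-TZVP this step's barrier is 9.0 kcal/mol, at ωB97M-V/def2-TZVP 8.0 kcal/mol: a move by -1.0 kcal/mol. Among the 248 steps of its class computed alike the median move is -1.1 kcal/mol; between -1.5 kcal/mol and -0.7 kcal/mol lie eight of ten: this step lies inside that span. The barrier at M06-2X/def2-TZVP with the class's median added came within 0.4 kcal/mol of the barrier at ωB97M-V/def2-TZVP in eight of ten or more of these steps: allow for as much on a next step of the class. On this step itself 9.0 kcal/mol with the median added gives 7.9 kcal/mol, 0.1 kcal/mol from the 8.0 kcal/mol at ωB97M-V/def2-TZVP: within that allowance; with nothing added the two barriers lie 1.0 kcal/mol apart; this step is itself among the 248 steps counted.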